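The groups at the reacting atoms can be read off the reaction as drawn, `COC(=O)C[C:8]1=[CH:1][CH2:7]O[CH2:3]1>>COC(=O)C[c:8]1[cH:1][cH:7]o[cH:3]1.[H][H]`. As drawn, from left to right, this step is a loss of dihydrogen from a five-membered ring (a 1,4-elimination across the ring).

The reactant `COC(=O)C[C:8]1=[CH:1][CH2:7]O[CH2:3]1` is a five-membered ring of four carbons and one oxygen, with the double bond drawn between C1 and C8. The ring oxygen is bonded to C7 and to C3, and each of these two carbons is a ring methylene carbon: C7 carries H7 and one further hydrogen, C3 carries H3 and one further hydrogen. C7 is bonded to C1, which carries one hydrogen. C3 is bonded to C8, the other end of the double bond. C8 carries the one substituent of the ring, a methylene group bonded to the carbonyl carbon of a methyl ester. The carbonyl carbon stands two bonds from C8, and the side chain with its ester group is drawn alike on both sides of the arrow.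

The two carbons that give up hydrogen, C7 and C3, are the two ring carbons bonded to oxygen. Two bonds break, H7-C7 and C3-H3, and one bond forms, H7-H3, which makes the dihydrogen molecule `[H][H]`. The step takes one molecule to two. Within the ring, C7-C1 rises to a double bond, C8-C3 rises to a double bond, and C1-C8 drops to a single bond. The organic product `COC(=O)C[c:8]1[cH:1][cH:7]o[cH:3]1` is a furan carrying the unchanged side chain on C8, with one hydrogen each on C7 and C3.

Counted from the reactant at its lowest located minimum; in this class one molecule passes through the saddle point; all at B3LYP-D3(BJ)/def2-SVP in the gas phase, the geometries and harmonic frequencies too. The energy that vibrations keep at absolute zero, the zero-point energy, differs between starting point and saddle point: that difference is added. 51.7 kcal/mol in electronic energy, 47.3 kcal/mol with zero-point energy: a correction of -4.4 kcal/mol. Over 159 counted reactions of the class: a median of -4.6 kcal/mol, -5.1 kcal/mol to -4.5 kcal/mol for four in five. What to try on a further reaction of the class: take off 4.6 kcal/mol, allow a margin of 0.5 kcal/mol; at least four cases in five stayed inside that. What the median correction gives here, 47.1 kcal/mol, misses the computed 47.3 kcal/mol by 0.2 kcal/mol: inside the margin.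

How often such an estimate holds was counted on some computed cases of the class; for further cases it may hold less often.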